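Two bonds have to be made in `C[N-:5][N+:7]#[C:6]C1CCC1.CS(=O)(=O)[C:3]#[N:2]>>CS(=O)(=O)[c:3]1[n:5](C)[n:7][c:6](C2CCC2)[n:2]1`: C6-N2 and N5-C3. No drawn bond has to break. As drawn, from left to right, this step is a 1,3-dipolar cycloaddition of a nitrile imine to a cyano group. Partner A is `C[N-:5][N+:7]#[C:6]C1CCC1`, which bears N5, C6 and N7, and partner B is `CS(=O)(=O)[C:3]#[N:2]`, which bears N2 and C3. On the left, C6-N7 and N2-C3 are both drawn as triple bonds; on the right, both stand in the new ring. The product ring has five members. What sits on the reacting atoms? N5 carries a methyl group, C6 a cyclobutyl group, and C3 the sulfonyl group with its methyl. None of this tells us what has to be known about the saddle point: how long are the new bonds there, and where on the path does it stand?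

The optimised structure has C6-N2 at 2.54 Å and N5-C3 at 2.13 Å at the transition state. The finished ring has C6-N2 measuring 1.37 Å at the product end of the path and N5-C3 measuring 1.35 Å. Lengths in ångström need a common scale, and here by bond order is meant the Wiberg bond order in the IAO basis, by charge the IAO charge, at B3LYP-D3(BJ)/def2-SVP. How far has each new bond come on that scale? C6-N2 has covered 8% of the way to its product bond order at the transition state, and N5-C3 has covered 16% of the way to its product bond order. On average the two forming bonds stand at 12% of their change in bond order. The saddle point is early.

Which partner gives electrons on the way there? Partner A has given up 0.23 e of charge at the transition state, and partner B has taken up 0.23 e of charge at the transition state. The frontier orbitals are the next thing to check: the gap from the HOMO of partner A to the LUMO of partner B at B3LYP-D3(BJ)/def2-SVP, 4.3 eV, is smaller than the gap from the HOMO of partner B to the LUMO of partner A at B3LYP-D3(BJ)/def2-SVP, 9.0 eV.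

What does it cost to bend each partner into shape? The electronic distortion energy of partner B at B3LYP-D3(BJ)/def2-SVP in the gas phase, 5.0 kcal/mol, is smaller than that of partner A, 7.7 kcal/mol. Set against that cost stands an electronic interaction energy of -22.3 kcal/mol between the two distorted partners at the transition state at B3LYP-D3(BJ)/def2-SVP in the gas phase.

Now the height of the step has to be asked for. What follows is electronic energy at ωB97M-V/def2-TZVP on geometries from B3LYP-D3(BJ)/def2-SVP in the gas phase, with each barrier counted from the separated molecules, wherever nothing else is named. The saddle point comes out with a -3.9 kcal/mol barrier in electronic energy above the separated molecules at ωB97M-V/def2-TZVP//B3LYP-D3(BJ)/def2-SVP in the gas phase. Beside it stands a 3.0 kcal/mol barrier in electronic energy above the complex of the two partners at ωB97M-V/def2-TZVP//B3LYP-D3(BJ)/def2-SVP in the gas phase. The separated molecules first bind to a complex that lies 6.9 kcal/mol below them; the saddle point lies above that complex and below the separated molecules: hence the minus sign. And where does the step end? The calculation arrives at a reaction energy of -99.2 kcal/mol in electronic energy between the separate, relaxed molecules of the two sides at ωB97M-V/def2-TZVP//B3LYP-D3(BJ)/def2-SVP in the gas phase.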